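`C[CH:4]=[O:2].C/[CH:7]=[CH:6]\O`

Start with the bonds. Two new bonds form here, C4-C6 and O2-C7. C4-O2 is the carbonyl double bond of `C[CH:4]=[O:2]`, and it drops to a single bond. C6-C7 is the double bond of `C/[CH:7]=[CH:6]\O`, which carries a hydroxyl group on C6 and a methyl group on C7, and it drops to a single bond as well. What do you get when all four changes are done? You get `C[C@@H:4]1[O:2][C@@H:7](C)[CH:6]1O`, a ring of one oxygen and three carbons. At the saddle point the reacting atoms C4, O2, C7 and C6 form a ring of four atoms.

The saddle point and the minima on both sides of it were optimised at B3LYP-D3(BJ)/def2-SVP in the gas phase. Each of the other levels is a single point on those structures. Now you can put the questions. How high is the barrier at the level of the geometries? What do the other levels make of the same structures? By how much does each of them differ?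

One convention comes ahead of the energies: energies are given in electronic energy at B3LYP-D3(BJ)/def2-SVP in the gas phase, unless something else is named, and a barrier is counted from the separated molecules. With that settled, the calculation finds a 55.4 kcal/mol barrier in electronic energy above the separated molecules at B3LYP-D3(BJ)/def2-SVP in the gas phase. Take away the dispersion term in the name of the level and you read a 60.5 kcal/mol barrier in electronic energy above the separated molecules at B3LYP/def2-SVP//B3LYP-D3(BJ)/def2-SVP in the gas phase. The third level has another name for both of its parts, and there you find a 58.5 kcal/mol barrier in electronic energy above the separated molecules at M06-2X/def2-TZVP//B3LYP-D3(BJ)/def2-SVP in the gas phase.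

Which way do the shifts go? Take the levels in the same order. Going from B3LYP-D3(BJ)/def2-SVP to B3LYP/def2-SVP//B3LYP-D3(BJ)/def2-SVP, in electronic energy in the gas phase, raises the barrier, counted from the separated molecules, by 5.1 kcal/mol. Going from B3LYP-D3(BJ)/def2-SVP to M06-2X/def2-TZVP//B3LYP-D3(BJ)/def2-SVP, in electronic energy in the gas phase, raises the barrier, counted from the separated molecules, by 3.0 kcal/mol.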